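Question: for the rearrangement `CC(O)(C[CH:4]=[O:1])[C:8](=O)[CH3:5]>>CC1(O)C[CH:4]([CH3:5])[O:1][C:8]1=O`, what would one forecast from the structures alone for the barrier, for the lengths of the two new bonds at the saddle point and for the position of the transition state, and what does the calculation return on each item?

The forecaster could see the two drawn structures, the list of bonds that change, and the method and medium asked for. It could see no energy, no distance and no bond order. The reactant `[CH3:5][C:8](=O)C(C)(O)C[CH:4]=[O:1]` is an open chain with an aldehyde at one end and a methyl ketone at the other, joined through a methylene group and a quaternary carbon that bears a hydroxyl and a methyl group. The product `[CH3:5][CH:4]1CC(C)(O)[C:8](=O)[O:1]1` is a lactone with a ring of five atoms. To get there, C4-C5 forms, C8-O1 forms and C5-C8 breaks, and C4-O1 drops to a single bond. The methyl carbon C5 therefore passes from the ketone carbon C8 to the aldehyde carbon C4, and the aldehyde oxygen O1 closes the ring at C8.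

The forecaster pictured a single bridged arrangement in which C5 would have only partial bonds to C4 and C8 while O1 would be reaching for C8. It reasoned that a saturated carbon bridging two centres, with no lone pair or pi system to help it, should be costly. It argued that no acid, no base and no tetrahedral intermediate could relay the step, and that methyl should be a poor migrating group compared with hydrogen or aryl. The barrier was expected to be very high for these reasons. For the geometry, the forecaster thought that the methyl group would still be mostly bonded to C8, so that C4-C5 should be long. It reasoned that C8-O1 would be further along since an oxygen lone pair attacks a carbonyl carbon there. The forecaster judged the lactone to be considerably more stable than the open chain, so that the transition state should not be late. With both new bonds expected to be only partly made, it concluded that the transition state would be central.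

Now the optimised saddle point, in which the reacting atoms form a ring of four atoms. The migrating methyl carbon is found with C4-C5 at 1.99 Å at the transition state. The forecast of 2.15 Å for C4-C5 was 0.16 Å too long. The ring-closing contact has C8-O1 at 1.99 Å. On this second distance, the forecast of 1.90 Å for C8-O1 was 0.09 Å too short, which counts as a hit.

The position of the saddle point is read from bond orders; by bond order is meant the Wiberg bond order in the IAO basis, by charge the IAO charge, at B3LYP-D3(BJ)/def2-SVP. C4-C5 stands at 46% of its change in bond order at the transition state, and C8-O1 stands at 26% of its change in bond order. The guess that C8-O1 would be further along than C4-C5 does not hold. For the bond that is given up, C5-C8 stands at 65% of its change in bond order. The guess that the methyl group would still be mostly bonded to C8 does not hold either. On average the three forming and breaking bonds stand at 45% of their change in bond order. The blind forecast that the transition state would be central holds: this is a central transition state.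

The energy remains, and what follows is electronic energy at ωB97M-V/def2-TZVP on geometries from B3LYP-D3(BJ)/def2-SVP in the gas phase wherever nothing else is named, with each barrier counted from the minimum at the reactant end of the path. The calculation gives a barrier in electronic energy above the minimum at the reactant end of the path at ωB97M-V/def2-TZVP//B3LYP-D3(BJ)/def2-SVP in the gas phase that comes to 73.9 kcal/mol. The blind forecast of 55.0 kcal/mol for the barrier in electronic energy above the minimum at the reactant end of the path at ωB97M-V/def2-TZVP//B3LYP-D3(BJ)/def2-SVP in the gas phase was 18.9 kcal/mol too low.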